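Take `CC[CH:2]=[N+:8]=[N-:9].FC(F)[C:6]#[CH:1]>>CC[C@H:2]1[N:8]=[N:9][CH:1]=[C:6]1C(F)F` and ask which bonds have to be made. You need two new bonds, C2-C6 and N9-C1. And which have to be broken? Look at the drawing and you will see that nothing breaks outright. C2-N8 drops to a single bond. C6-C1, drawn triple on the left, is drawn double on the right.

Now place the atoms. C2 is the carbon of the diazo group, and it carries an ethyl group and one hydrogen. C6 is the alkyne carbon that carries the difluoromethyl group, and C1 is the alkyne carbon that carries a hydrogen. N9 is the terminal nitrogen. As drawn, from left to right, this step is a 1,3-dipolar cycloaddition of a diazo compound to an alkyne.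

In the product, C2, N8, N9, C1 and C6 stand in one ring. The structure you want lies between the two sides: at the saddle point the reacting atoms form a ring of five atoms. That saddle point and the minima on both sides were optimised at B3LYP-D3(BJ)/def2-SVP, and every other level here is a single point on those geometries.

So how high is the barrier? What is the reaction energy? And how much do these numbers differ from level to level? The level is B3LYP-D3(BJ)/def2-SVP in the gas phase, the energies are given in electronic energy and a barrier is counted from the separated molecules, unless something else is named.

Start at the geometry's own level, where the calculation has a barrier of 5.2 kcal/mol at B3LYP-D3(BJ)/def2-SVP in the gas phase, in electronic energy, above the separated molecules. Turn to the product side and you find a -62.2 kcal/mol reaction energy at B3LYP-D3(BJ)/def2-SVP in the gas phase, in electronic energy, between the separate, relaxed molecules of the two sides.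

Next comes a change of basis set alone: what do you get from B3LYP-D3(BJ)/def2-TZVP? On the same geometries you have a barrier of 8.5 kcal/mol at B3LYP-D3(BJ)/def2-TZVP//B3LYP-D3(BJ)/def2-SVP in the gas phase, in electronic energy, above the separated molecules. From B3LYP-D3(BJ)/def2-SVP to B3LYP-D3(BJ)/def2-TZVP//B3LYP-D3(BJ)/def2-SVP the barrier, counted from the separated molecules, rises by 3.3 kcal/mol; both barriers are in electronic energy in the gas phase. On the product side you now have a -55.5 kcal/mol reaction energy at B3LYP-D3(BJ)/def2-TZVP//B3LYP-D3(BJ)/def2-SVP in the gas phase, in electronic energy, between the separate, relaxed molecules of the two sides.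

Now a different functional with a different basis set: what about ωB97X-D/6-311+G(d,p)? Those same geometries now carry a barrier of 9.1 kcal/mol at ωB97X-D/6-311+G(d,p)//B3LYP-D3(BJ)/def2-SVP in the gas phase, in electronic energy, above the separated molecules. For the product side you get a -64.2 kcal/mol reaction energy at ωB97X-D/6-311+G(d,p)//B3LYP-D3(BJ)/def2-SVP in the gas phase, in electronic energy, between the separate, relaxed molecules of the two sides. From B3LYP-D3(BJ)/def2-SVP to ωB97X-D/6-311+G(d,p)//B3LYP-D3(BJ)/def2-SVP the barrier, counted from the separated molecules, rises by 3.9 kcal/mol; both barriers are in electronic energy in the gas phase.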